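Faced with `N#CC[N:9]=[N+:4]=[N-:5].CO[C:8]1=[CH:1]CCC1=O>>CO[C@:8]12C(=O)CC[C@H:1]1[N:5]=[N:4][N:9]2CC#N`, the forecaster thought of an azide reaching across the double bond of a cyclic enone. As drawn, from left to right, this step is a 1,3-dipolar cycloaddition of an azide to an alkene. Partner A is `N#CC[N:9]=[N+:4]=[N-:5]`, which bears N4, N5 and N9, and partner B is `CO[C:8]1=[CH:1]CCC1=O`, which bears C1 and C8.

The structures can be read in some detail before anything is computed. In partner A the chain of three nitrogens runs from N9, which carries the cyanomethyl group, through N4 to the terminal N5. In partner B the double bond C8-C1 lies in a five-membered ring; C8 carries the methoxy group and is joined to the carbonyl carbon, while C1 carries a hydrogen and is joined to a methylene group of the ring. The drawn product shows what must happen: two bonds form, N9-C8 and N5-C1, C8-C1 drops to a single bond, and N9-N4 drops to a single bond as well. The product carries a new five-membered ring, fused to the carbon ring at C8-C1.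

The forecaster mistook N5 for the nucleophilic end, which in an azide is the substituted nitrogen, here N9. It expected C1, the beta carbon, to be electrophilic through conjugation with the carbonyl group, and it argued that N5 reaching C1 would be the dominant interaction. The forecaster thought that the cyanomethyl group would make the azide somewhat more electrophilic, and that this would help N9 meet C8. N9-C8 was expected to stay clearly the longer contact, because C8 would become a quaternary centre and its methoxy group would weaken it as an electrophile, though this last premise is probably mistaken, since the methoxy group donates mainly to C1. The forecaster expected the activation by the carbonyl group to lower the barrier, and it reasoned that the methoxy group on C8 would push the barrier back up. The forecaster concluded that the transition state would be central, since both bonds should be partly made and the step should release a moderate amount of energy.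

The calculation locates a saddle point with a single imaginary frequency of 369i cm-1. Where the substituted nitrogen meets C8, the optimised structure has N9-C8 at 2.25 Å at the transition state. The forecast of 2.38 Å for N9-C8 proved 0.13 Å too long, which counts as a hit. Across the contact at the terminal nitrogen stands N5-C1 at 2.02 Å. The forecast of 2.08 Å for N5-C1 proved 0.06 Å too long, which counts as a hit. In the imaginary mode the motion divides between these two contacts: N9-C8 makes up 25% of the stretching of the two forming bonds in the imaginary mode, and N5-C1 makes up 75% of the stretching of the two forming bonds in the imaginary mode. The product end of the path supplies the scale for these contacts, with N9-C8 at 1.46 Å at the product end of the path and N5-C1 at 1.48 Å.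

The height of this saddle point is the next question. Here the level is M06-2X/def2-TZVP//B3LYP-D3(BJ)/def2-SVP in the gas phase, energies are told in electronic energy and a barrier is measured from the complex of the two partners, save where something else is named. The energy of the partners in this geometry comes in parts, a cost for bending each one and a return from their contact. The 26.0 kcal/mol of electronic energy to distort partner A, the 8.6 kcal/mol of electronic energy to distort partner B and the electronic interaction energy of -24.4 kcal/mol between them add up to the barrier of 10.2 kcal/mol in electronic energy above the separated molecules at B3LYP-D3(BJ)/def2-SVP in the gas phase. For the step itself the calculation reports a barrier that comes to 30.1 kcal/mol above the complex of the two partners, in electronic energy at M06-2X/def2-TZVP//B3LYP-D3(BJ)/def2-SVP in the gas phase. The blind forecast of 23.0 kcal/mol for the barrier in electronic energy above the complex of the two partners at M06-2X/def2-TZVP//B3LYP-D3(BJ)/def2-SVP in the gas phase proved 7.1 kcal/mol too low. Beyond the saddle point the path runs on to the product, with a reaction energy of -14.6 kcal/mol between the minima at the two ends of the path, in electronic energy at M06-2X/def2-TZVP//B3LYP-D3(BJ)/def2-SVP in the gas phase.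

Turning to the frontier orbitals of the partners, the gap from the HOMO of partner A to the LUMO of partner B at B3LYP-D3(BJ)/def2-SVP, 6.7 eV, is larger than the gap from the HOMO of partner B to the LUMO of partner A at B3LYP-D3(BJ)/def2-SVP, 5.0 eV. How far the bonds have come at the saddle point remains to be read. The bond orders are of Wiberg's kind, in the IAO basis and the charges are IAO charges, at B3LYP-D3(BJ)/def2-SVP. Charge has crossed between the partners: partner B has given up 0.15 e of charge at the transition state, and partner A has taken up 0.15 e of charge at the transition state. The forming bonds stand at an N9-C8 bond order of 0.23 at the transition state and an N5-C1 bond order of 0.44. Inside the two partners the bonds drawn as multiple carry a C8-C1 bond order of 1.36, an N9-N4 bond order of 1.39 and an N4-N5 bond order of 2.03. Measured along the path, N9-C8 has made 24% of its change in bond order, and N5-C1 has made 45% of its change in bond order. The path has a single stage, with a synchronicity of 0.70 at the transition state. The two forming bonds have made 34% of their change in bond order on average at the transition state. The blind forecast that the transition state would be central does not hold: this is an early transition state.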